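Which bonds have to be made and which broken in `FC(F)(F)[C:10]([CH:6]=[C:4]=[O:5])=[O:8].Fc1ccc([CH:1]=[O:3])cc1>>Fc1ccc([C@H:1]2[O:8][C:10](C(F)(F)F)=[CH:6][C:4](=[O:5])[O:3]2)cc1`?

As drawn, from left to right, this step is a [4+2] cycloaddition of an alpha-oxoketene with a carbonyl compound to a 1,3-dioxin-4-one.

You need two new bonds, O8-C1 and C4-O3, and each joins one molecule to the other. What is the first molecule? On the left you have `[O:5]=[C:4]=[CH:6][C:10](=[O:8])C(F)(F)F`: C4 is a ketene carbon, double-bonded to both O5 and C6. C6 carries one hydrogen and is joined to C10, a ketone carbon that bears O8 and a trifluoromethyl group. And its partner? That is `[O:3]=[CH:1]c1ccc(F)cc1`, a benzaldehyde with a fluorine para to the aldehyde group: C1 carries one hydrogen, the aryl ring and O3.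

What do you find on the right? You find one molecule, `[O:5]=[C:4]1[CH:6]=[C:10](C(F)(F)F)[O:8][C@H:1](c2ccc(F)cc2)[O:3]1`, with a six-membered ring made of C1, O8, C10, C6, C4 and O3. Which bonds are gone? None breaks outright: no atom leaves its partner. What you see instead is a reshuffling of the double bonds. C1-O3 drops to a single bond, O8-C10 drops to a single bond, and C6-C4 drops to a single bond. C10-C6 rises to a double bond.

Now look at the reacting atoms in the product. C1 holds the two ring oxygens, O3 and O8, along with its hydrogen and the fluorophenyl group, and it is drawn with a defined configuration. C10 carries the trifluoromethyl group, and C6 carries one hydrogen. C4 is a carbonyl carbon bearing O5, with O3 on one side and C6 on the other.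

Only the level of the energy changes: the geometries are those of B3LYP-D3(BJ)/def2-SVP; by reaction energy is meant the difference between the separate, relaxed molecules of the two sides; the comparison is of electronic energies in the gas phase.

From M06-2X/def2-TZVP to ωB97M-V/def2-TZVP this step's reaction energy goes from -27.9 kcal/mol to -26.4 kcal/mol: the reaction energy shifts by +1.5 kcal/mol.

Among the 473 steps counted for this class, the median shift is +1.9 kcal/mol and eight of ten fall between +1.2 kcal/mol and +2.5 kcal/mol; among those counted, this step lies inside that span.

As to a further step of the class, add 1.9 kcal/mol to its reaction energy at M06-2X/def2-TZVP to estimate the one at ωB97M-V/def2-TZVP; the margin is 0.7 kcal/mol, as far as that span reaches from the median; the margin is on the shift between the two levels alone, not on how accurate either level is.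

Worked on this step, -27.9 kcal/mol plus 1.9 kcal/mol makes -26.0 kcal/mol, where ωB97M-V/def2-TZVP gives -26.4 kcal/mol, 0.4 kcal/mol away, inside the margin.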